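Which bonds have to be made and broken in `C[C:2]1=[CH:3][CH2:12][CH2:11][CH:8]=[C:13]1C=O.O=C1OC(=O)[CH:9]=[CH:7]1>>C[c:2]1[cH:3][cH:12][cH:11][cH:8][c:13]1C=O.O=C1OC(=O)[CH2:9][CH2:7]1`?

The step drawn here, read from left to right, is a transfer of two hydrogens from a dihydroarene to an alkene, drawn as one step.

Two bonds have to be made, H12-C7 and H11-C9, and two have to be broken, H12-C12 and C11-H11. H12 is bonded to C12 on the left and to C7 on the right; H11 is bonded to C11 on the left and to C9 on the right. Two molecules stand on the left. One of them, `C[C:2]1=[CH:3][CH2:12][CH2:11][CH:8]=[C:13]1C=O`, is a six-membered carbon ring with two double bonds, C2-C3 and C8-C13, and with two neighbouring methylene carbons, C12 and C11. A methyl group stands on C2 and a formyl group on C13. The other, `O=C1[CH:7]=[CH:9]C(=O)O1`, is maleic anhydride, a five-membered ring whose double bond is C7-C9, with one hydrogen and a carbonyl group on each of these two carbons. Two molecules stand on the right as well. The first, `C[c:2]1[cH:3][cH:12][cH:11][cH:8][c:13]1C=O`, has a benzene ring in place of the six-membered ring on the left, and C12 and C11 each carry one hydrogen there. In that benzene ring C12-C11, C12-C3, C11-C8 and C2-C13 gain double-bond character. C2-C3 and C8-C13, drawn double on the left, are bonds of the benzene ring on the right. The second, `O=C1[CH2:7][CH2:9]C(=O)O1`, is succinic anhydride, in which C7-C9 drops to a single bond and C7 and C9 are methylene carbons.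

The class is one in which two molecules become two others; the level is B3LYP-D3(BJ)/def2-SVP in the gas phase, for geometries and harmonic frequencies too; for both reaction energies the reactant side's energy is taken off the product side's: a difference between the separate, relaxed molecules of the two sides; free energies are for ideal gases at 298.15 K, each species at 1 atm. The electronic reaction energy of this step, -38.6 kcal/mol, becomes -38.4 kcal/mol in free energy: the correction amounts to +0.2 kcal/mol. This correction is made of +0.7 kcal/mol in zero-point energy and thermal enthalpy and -0.5 kcal/mol in the entropy term. Leaving the class aside and counting all 2,071 computed steps in which two molecules become two others, none larger than 23 non-hydrogen atoms, the middle one of the corrections is +1.9 kcal/mol; four in five stay between +0.1 kcal/mol and +3.7 kcal/mol; without a class to go by, the estimate is the electronic reaction energy plus 1.9 kcal/mol, give or take 1.8 kcal/mol. A step run backwards has the opposite correction, though, so that estimate holds only for steps like those counted. Among 42 counted steps of this class the median correction is +1.2 kcal/mol; +0.2 kcal/mol to +1.7 kcal/mol holds four in five; this step's own correction lies at the lower end of that range. The class's rule gives a further step's reaction energy in free energy as its electronic reaction energy plus 1.2 kcal/mol, give or take 1.0 kcal/mol (how far that range reaches from its median); it is the correction's spread that the margin measures: how accurate the reaction energy is at this level is another matter. This step by the coarser rule: -36.7 kcal/mol, against -38.4 kcal/mol from the calculation, a gap of 1.7 kcal/mol, inside that rule's margin of 1.8 kcal/mol. The class's rule on this step: -38.6 kcal/mol plus 1.2 kcal/mol gives -37.4 kcal/mol, 1.0 kcal/mol from the computed -38.4 kcal/mol, inside the class's margin of 1.0 kcal/mol; on this step the class's rule is the closer of the two.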